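The forecaster thought at once of a cheletropic loss of sulfur dioxide, the reverse of its addition to a diene. I look at the drawing myself: `CC(C)C[C:2]1=[CH:7][CH2:1][S:4](=O)(=O)[CH2:8]1`. I count the ring. C2, C7, C1, S4 and C8 make five atoms. S4 carries two oxygens and sits between C1 and C8. C2 bears the isobutyl group. C2 and C7 share the double bond of the ring. C1 and C8 are both methylene carbons. The products are `[CH2:1]=[CH:7][C:2](=[CH2:8])CC(C)C` and `O=[S:4]=O`. So two bonds must break, C1-S4 and C8-S4. C1-C7 rises to a double bond. C2-C8 rises to a double bond. C7-C2 drops to a single bond.

Now the forecast. The forecaster reasoned that the barrier would be set by the cost of stretching both carbon-sulfur bonds until the new pi system could develop. It thought those bonds would be fairly weak. It guessed a gas-phase figure from that class of extrusions. The forecaster judged that C1 and C8 were not equivalent. C8 is joined to C2, the carbon with the isobutyl group, and C1 is joined to C7. The forecaster reasoned that the alkyl group should stabilise the developing diene slightly. It expected that to ease the stretching of C8-S4. It expected C8-S4 to be a little longer than C1-S4 at the transition state. The forecaster concluded that the transition state would be central. It reasoned that some diene character would be present while most of the bond cleavage was still to come.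

I leave the forecast there and go to the calculation. I begin at the reactant. The optimised ring has C1-S4 measuring 1.84 Å at the reactant end of the path and C8-S4 measuring 1.84 Å. I move to the saddle point and take C1-S4. Here the calculation has C1-S4 measuring 2.45 Å at the transition state. The forecast of 2.35 Å for C1-S4 came out 0.10 Å too short, which counts as a hit. Then C8-S4, the bond beside the isobutyl carbon. The structure shows C8-S4 measuring 2.19 Å. The forecast of 2.45 Å for C8-S4 came out 0.26 Å too long. Side by side, C1-S4 at the transition state, 2.45 Å, is longer than C8-S4, 2.19 Å. The forecast that C8-S4 would be the longer of the two does not hold.

Is there a stop on the way from ring to products? The path has a single stage. The next question is the height of the barrier. Energy needs a convention, and I fix it now. What follows is electronic energy at ωB97M-V/def2-TZVP on geometries from B3LYP-D3(BJ)/def2-SVP in the gas phase wherever nothing else is named, with each barrier counted from the minimum at the reactant end of the path. With that settled, the barrier in electronic energy above the minimum at the reactant end of the path in the gas phase, always with the saddle point and the minima on both sides as optimised at B3LYP-D3(BJ)/def2-SVP, comes to 20.1 kcal/mol at B3LYP-D3(BJ)/def2-SVP, 23.2 kcal/mol at B3LYP/6-31G(d), 32.4 kcal/mol at M06-2X/def2-TZVP, 30.1 kcal/mol at ωB97X-D/6-311+G(d,p) and 34.7 kcal/mol at ωB97M-V/def2-TZVP. The blind forecast of 35.0 kcal/mol for the barrier in electronic energy above the minimum at the reactant end of the path at ωB97M-V/def2-TZVP//B3LYP-D3(BJ)/def2-SVP in the gas phase came out 0.3 kcal/mol too high, which counts as a hit.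

The diene and sulfur dioxide lie at the other end of the path. For the full step I write down a reaction energy of 16.8 kcal/mol in electronic energy between the minima at the two ends of the path at ωB97M-V/def2-TZVP//B3LYP-D3(BJ)/def2-SVP in the gas phase.

Now I look inside the saddle point. I fix the terms before I read anything there: the bond orders are of Wiberg's kind, in the IAO basis and the charges are IAO charges, at B3LYP-D3(BJ)/def2-SVP. I start with the sulfur. S4 carries a charge of 1.92 e on S4 at the reactant end of the path and then a charge of 1.51 e on S4 at the transition state. For C1 I note a charge of -0.44 e on C1 at the reactant end of the path and a charge of -0.30 e on C1 at the transition state. For C8 I note a charge of -0.44 e on C8 at the reactant end of the path and a charge of -0.35 e on C8 at the transition state.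

The breaking bonds are next. The calculation assigns a bond order of 0.29 for C1-S4 and a bond order of 0.42 for C8-S4. The carbon frame of the coming diene holds a bond order of 1.45 for C1-C7, a bond order of 1.31 for C2-C8 and a bond order of 1.44 for C7-C2. How far has each breaking bond come? C1-S4 has made 62% of its change in bond order, and C8-S4 has made 47% of its change in bond order. On average the two breaking bonds stand at 54% of their change in bond order. That leaves the position of the saddle point on the path. The blind forecast that the transition state would be central holds: the saddle point is central.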